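In the reaction `[N-:6]=[N+:7]=[O:3].O=C1N(C2CC2)C(=O)[CH:8]=[CH:5]1>>O=C1N(C2CC2)C(=O)[C@H:8]2[N:6]=[N:7][O:3][C@@H:5]12` two new bonds, O3-C5 and N6-C8, close a ring. The first molecule is a chain of three atoms: the terminal nitrogen N6, drawn with a negative formal charge, the central nitrogen N7, drawn with a positive one, and the terminal oxygen O3. The second is a five-membered imide ring whose nitrogen carries a cyclopropyl group; its two olefinic carbons, C5 and C8, each stand next to a carbonyl group. In the product the two ends of the chain are joined to these two carbons, and the new five-membered ring shares C5 and C8 with the imide ring. C5-C8 drops to a single bond, and O3-N7 drops to a single bond as well. At the transition state the reacting atoms form a ring of five atoms.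

What the ends of the computed path stand for has to be settled at the outset: at the reactant end of the path the two partners lie side by side in one complex. How are the orders of the five changing bonds distributed over the path?

Reactant end of the path, transition state, product end: in that order, the Wiberg orders (IAO basis, at B3LYP-D3(BJ)/def2-SVP) of the bonds that change: O3-C5 0.00, 0.36, 0.93; N6-C8 0.00, 0.45, 0.97; O3-N7 1.54, 1.39, 1.02; C5-C8 1.86, 1.41, 0.98; N6-N7 2.37, 2.09, 1.94.

The two forming bonds differ in kind, one linking oxygen to carbon and the other nitrogen to carbon. How far has each come at the saddle point? By the calculation, the bonds that form or break have come about equally far at the transition state: between 39% and 47% of their change in bond order. A separate question is which of the two contacts carries the motion across the saddle point, and the vibrational analysis speaks to it: the transition state has a single imaginary frequency of 486i cm-1; of the stretching of the two forming bonds in that mode N6-C8 makes up the largest share, 60%. N6 is the terminal nitrogen of the chain, and C8 is the olefinic carbon that it meets; this statement concerns the stretching within that one mode only.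

Next come the charges on the five labelled atoms, which the drawing represents only through the two formal charges on N6 and N7.

The IAO charges on the labelled atoms, at B3LYP-D3(BJ)/def2-SVP, in e, each at the reactant end of the path, at the transition state and at the product end: O3 -0.29, -0.25, -0.26; N7 0.47, 0.30, 0.10; N6 -0.17, -0.14, -0.12; C5 -0.16, -0.11, 0.00; C8 -0.17, -0.18, -0.11.

Which atom changes the most on the way up? In the population analysis, among the labelled atoms N7 has become more negative by 0.17 e on the way to the transition state, more than any other. N7 is the central atom of the chain, bonded to N6 and O3 on both sides of the reaction, and it takes part in neither new bond. As to the timing along the path, about half of the shift in charge on the labelled atoms is done by the transition state.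

What remains is the height of the saddle point, for which the calculation gives a barrier in electronic energy above the separated molecules at ωB97M-V/def2-TZVP//B3LYP-D3(BJ)/def2-SVP in the gas phase that comes to 29.2 kcal/mol.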